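Start with what sits at the reacting atoms, in the reaction as drawn: `C1CC1[C:6]#[N+:9][O-:2].CC[C:5]#[C:1]C>>CC[c:5]1[c:6](C2CC2)[n:9][o:2][c:1]1C`. The step drawn here, read from left to right, is a 1,3-dipolar cycloaddition of a nitrile oxide to an alkyne. What does each molecule bring? The nitrile oxide `C1CC1[C:6]#[N+:9][O-:2]` has a cyclopropyl group on C6, and C6 is triple-bonded to N9, which carries the formal positive charge; O2, bonded to N9, carries the formal negative charge. The alkyne `CC[C:5]#[C:1]C` has an ethyl group on C5 and a methyl group on C1, and neither of these two carbons bears a hydrogen. Which atoms of the two molecules meet? You can read that off the product `CC[c:5]1[c:6](C2CC2)[n:9][o:2][c:1]1C`: two bonds form, C6-C5 between the nitrile oxide carbon and the ethyl-bearing carbon, and O2-C1 between the oxygen and the methyl-bearing carbon. And what becomes of the two triple bonds? As drawn, C6-N9 and C5-C1 are now bonds of an isoxazole ring of five atoms: O2, N9, C6, C5 and C1. Every barrier here is an electronic energy at B3LYP-D3(BJ)/def2-SVP; each barrier stands above the separated molecules; the geometries are those optimised in the gas phase, and a solvent model enters by single-point energies on them. This step's barrier is 11.7 kcal/mol in the gas phase and 12.7 kcal/mol in a conductor-like polarizable continuum model of toluene; that makes a shift of +1.0 kcal/mol. Across the 285 steps counted in this class, the median shift of the barrier is +1.1 kcal/mol; eight of ten lie between +0.6 kcal/mol and +1.6 kcal/mol; this step is one of the counted; it lies within that span. Where a further step of this class comes in, the class's rule gives that step's barrier in the conductor-like model of toluene as the one in the gas phase plus 1.1 kcal/mol, in most cases within 0.5 kcal/mol (so far does the span reach from its median); such a margin leaves the continuum model's own error aside. On the present step 11.7 kcal/mol plus 1.1 kcal/mol comes out at 12.8 kcal/mol; in the conductor-like model of toluene the calculation finds 12.7 kcal/mol; the two lie 0.1 kcal/mol apart, inside the margin; had nothing been added, 1.0 kcal/mol would lie between the two.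

How often such an estimate holds was counted on some computed cases of the class; for further cases it may hold less often.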